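As drawn, the reactant `N#C[C:5](=O)[CH:7]=[O:2]` carries two carbonyl groups side by side. C5 is a ketone-type carbonyl carbon that bears a cyano group on one side and the formyl carbon C7 on the other. C7 holds one hydrogen and is doubly bonded to O2. In the product `N#C[C:5](=O)[O+:2]=[CH-:7]` the same cyano-bearing acyl carbon sits on O2, which now carries a formal positive charge, and C7 is left with a formal negative charge and only O2 and its hydrogen as neighbours. Two bonds must therefore change as drawn: O2-C5 forms and C7-C5 breaks. The three reacting atoms, C5, C7 and O2, make up a ring of three atoms at the transition state, so the acyl group moves from one end of the formyl carbonyl to the other within one molecule.

From the structures alone, a forecaster expected the charge-separated product to lie high above the closed-shell reactant. The forecaster reasoned that the transition state should therefore come close to the product. It reasoned that C5 would have to pass through a bridged arrangement bound in part to both C7 and O2, and it expected no intermediate on the way. The forecaster thought that the pull between C5 and the lone pair on O2 would build the new bond while the old one still held, so that both bonds should change in the same region of the path. For the barrier, the forecaster argued that cleaving a carbon-carbon bond between two carbonyl carbons while creating separated charges should cost well above what pericyclic reactions usually need.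

Two conventions are needed for following the path: unless something else is named, an energy here is an electronic energy at B3LYP-D3(BJ)/def2-SVP in the gas phase, and a barrier is counted from the minimum at the reactant end of the path; and the bond orders are of Wiberg's kind, in the IAO basis. The thing to look at on the way up is the triangle itself, namely how close O2 stands to C5 and what C7-C5 still holds. The calculation gives that at 27% of the stretch of the path in which the bonds change the electronic energy at B3LYP-D3(BJ)/def2-SVP in the gas phase is 51.9 kcal/mol above the minimum at the reactant end of the path, with O2-C5 at 1.76 Å (bond order 0.30), C7-C5 at 1.63 Å (0.80). Next comes the question of where the top of the profile lies along this stretch: the transition state comes at 56% of the stretch of the path in which the bonds change. On the position of that point, the blind forecast that the transition state would be late holds: judged by how far the bond changes have come, the transition state is late.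

The height of the top is the next matter. The calculation gives a 68.3 kcal/mol barrier in electronic energy above the minimum at the reactant end of the path at B3LYP-D3(BJ)/def2-SVP in the gas phase. A single-point energy on the same geometries gives a 66.5 kcal/mol barrier in electronic energy above the minimum at the reactant end of the path at ωB97M-V/def2-TZVP//B3LYP-D3(BJ)/def2-SVP in the gas phase. Against the path's own value, the blind forecast of 65.0 kcal/mol for the barrier in electronic energy above the minimum at the reactant end of the path at B3LYP-D3(BJ)/def2-SVP in the gas phase came out 3.3 kcal/mol too low.

Beyond the top, what remains to inspect is the end of the stretch, where the acyl group has arrived on oxygen. According to the calculation, at 100% of the stretch of the path in which the bonds change the electronic energy at B3LYP-D3(BJ)/def2-SVP in the gas phase is 61.6 kcal/mol above the minimum at the reactant end of the path, with O2-C5 at 1.43 Å (bond order 0.85), C7-C5 at 2.21 Å (0.05). On the form of the profile between the two ends, the blind forecast that the path would run in one stage holds: the path runs in one stage. How the two bond changes are placed relative to one another can be approached through their midpoints: O2-C5 reaches half of its change at 44% of the stretch of the path in which the bonds change, and C7-C5 reaches half of its change at 53% of that stretch. On the sequence, the blind forecast that the two bonds would change together along the path is one that the numbers lean against: they put O2-C5 ahead, though not by enough on every measure for a firm call.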